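Which groups sit on the reacting atoms in `CC[C:8](C)=[N+:2]=[N-:9].C1COC([C:1]#[CH:7])O1>>CC[C@:8]1(C)[N:2]=[N:9][CH:7]=[C:1]1C1OCCO1`?

The step drawn here, read from left to right, is a 1,3-dipolar cycloaddition of a diazo compound to an alkyne.

In the diazo compound, C8 carries a methyl and an ethyl group and is double-bonded to N2. N2 bears the positive formal charge and is double-bonded to the terminal N9, which bears the negative one. In the alkyne, C7 is the terminal carbon and bears a hydrogen. C1 bears the acetal carbon of a saturated five-membered ring with two oxygen atoms.

Which bonds change between these atoms? Two bonds form: C8-C1 and N9-C7. C8-N2 drops to a single bond. C1-C7, triple in the alkyne, is a double bond in the product.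

What is new in the product? A five-membered ring now runs through C8, N2, N9, C7 and C1, and its atoms carry no formal charge. C8 has become a saturated stereocentre, bearing methyl, ethyl, N2 and C1.

How high is the barrier of this step, and how does it compare within its class?

Geometries from B3LYP-D3(BJ)/def2-SVP; on them electronic energies in the gas phase, barriers from the complex of the two partners. The barrier of this step: 13.6 kcal/mol at B3LYP-D3(BJ)/def2-SVP; 14.7 kcal/mol at B3LYP-D3(BJ)/def2-TZVP; the move, +1.1 kcal/mol. Computed alike, 54 steps of its class show a median move of +0.7 kcal/mol; the middle eight tenths reach from 0.0 kcal/mol to +1.2 kcal/mol: this step lies inside that span. For a next step computed alike, put the B3LYP-D3(BJ)/def2-TZVP barrier at the B3LYP-D3(BJ)/def2-SVP barrier plus the class's median, allowance 0.7 kcal/mol: eight of ten or more of the counted steps lay inside. Left as it stands, this step's 13.6 kcal/mol at B3LYP-D3(BJ)/def2-SVP lies 1.1 kcal/mol from its barrier at B3LYP-D3(BJ)/def2-TZVP; the median puts the sum at 14.3 kcal/mol, a distance of 0.4 kcal/mol: within the allowance. The 54 steps counted do not include this step.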